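Notes to self, drawing first: `Fc1ccc([C:5](=[O:2])/[CH:1]=[C:4](/C(F)(F)F)[O:6][SiH3:9])cc1>>Fc1ccc(/[C:5]([O:2][SiH3:9])=[CH:1]/[C:4](C(F)(F)F)=[O:6])cc1`. C4 carries the trifluoromethyl group and O6, and O6 carries the silyl group with Si9. C5 carries the fluorophenyl ring and the carbonyl oxygen O2, and the fluorine stands para to C5 on that ring. C1 is the carbon between C4 and C5 and bears one hydrogen. So on the left the silyl enol ether oxygen sits on the trifluoromethyl side and the ketone on the aryl side, and on the right the two have swapped places.

O2-Si9 forms and O6-Si9 breaks. In the drawing C4-O6 rises to a double bond and C5-C1 rises to a double bond, while O2-C5 drops to a single bond and C1-C4 drops to a single bond.

The step drawn here, read from left to right, is a 1,5-shift of a silyl group between the two oxygens of a silyl enol ether of a 1,3-dicarbonyl compound.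

From the structures the forecaster reasoned that a trifluoromethyl group would sit better on an enol ether carbon than on a ketone carbon. The forecaster concluded that the product would lie above the reactant and that the transition state would be late. The forecaster thought that silicon could hold both oxygens at once. The two bonds to silicon should then change together along the path, in a single smooth stage with no intermediate. The forecaster expected a stabilised hypervalent silicon to keep the barrier down and the bias toward the reactant to raise it somewhat.

Now along the path, with eyes on Si9 and its two oxygens. Conventions for these notes: barriers are counted from the minimum at the reactant end of the path; unless something else is named they are given in electronic energy, in the gas phase, at B3LYP-D3(BJ)/def2-SVP. Also, by bond order is meant the Wiberg bond order in the IAO basis, by charge the IAO charge.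

Start with O2, O6 and Si9: at 1% of the stretch of the path in which the bonds change the electronic energy at B3LYP-D3(BJ)/def2-SVP in the gas phase is 0.6 kcal/mol above the minimum at the reactant end of the path, with O2-Si9 at 2.38 Å (bond order 0.15), O6-Si9 at 1.74 Å (0.67).

Where does the transition state lie? The transition state comes at 52% of the stretch of the path in which the bonds change.

How high is it? In the calculation the climb comes out as a barrier in electronic energy above the minimum at the reactant end of the path at ωB97M-V/def2-TZVP//B3LYP-D3(BJ)/def2-SVP in the gas phase that comes to 5.7 kcal/mol. Beside it the calculation has a barrier in electronic energy above the minimum at the reactant end of the path at B3LYP-D3(BJ)/def2-SVP in the gas phase that comes to 5.8 kcal/mol. The blind forecast of 14.0 kcal/mol for the barrier in electronic energy above the minimum at the reactant end of the path at B3LYP-D3(BJ)/def2-SVP in the gas phase came out 8.2 kcal/mol too high.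

Now the position of the saddle point. The blind forecast that the transition state would be late does not hold: judged by how far the bond changes have come at the transition state, 50% on average (under 40% early, over 60% late), the transition state is central; the per cent of the stretch says where it lies on the way, which is another measure.

Do O2-Si9 and O6-Si9 change together or one after the other? O2-Si9 reaches half of its change at 45% of the stretch of the path in which the bonds change, and O6-Si9 reaches half of its change at 60% of that stretch. The blind forecast that the two bonds would change together along the path has the numbers leaning against it: they put O2-Si9 ahead, though not by enough on every measure for a firm call.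

As for the profile, the forecast that the path would run in one stage holds: the path runs in one stage.

Once more the atoms around Si9, with O2 and O6 in view. At 97% of the stretch of the path in which the bonds change the electronic energy at B3LYP-D3(BJ)/def2-SVP in the gas phase is 1.3 kcal/mol above the minimum at the reactant end of the path, with O2-Si9 at 1.74 Å (bond order 0.67), O6-Si9 at 2.35 Å (0.16). For the whole step the calculation gives a 0.9 kcal/mol reaction energy in electronic energy between the minima at the two ends of the path at B3LYP-D3(BJ)/def2-SVP in the gas phase.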